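Let us put both molecules on the board and read what sits where. The first partner is `Cl[C:4]#[N+:6][N-:7]c1ccccc1`: C4 carries a chlorine and is drawn with a triple bond to N6, which bears the formal positive charge. N6 is joined to N7, which bears the formal negative charge and carries the phenyl ring. The second partner is `C[CH:2]=[CH2:8]`, propene: C2 is the alkene carbon that holds the methyl group, and C8 is the unsubstituted methylene end. The product we draw is `C[C@H:2]1[C:4](Cl)=[N:6][N:7](c2ccccc2)[CH2:8]1`, a ring of five atoms in which the chlorine, the methyl group and the phenyl group all stay on the atoms that held them at the start.

Now the bonds. C4-C2 forms, so the chlorine-bearing carbon ends up next to the methyl-bearing carbon. N7-C8 forms, which ties the phenyl-bearing nitrogen to the methylene end. C2-C8 drops to a single bond. C4 and N6, drawn triple at the start, are drawn double in the ring, and the formal charges on the two nitrogens are gone in the product.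

That leaves us with questions for the path. How many stages does it have? Where along the bond changes does the transition state lie, and how high is it? And how far has each of the two new bonds come at a given point?

Two conventions, so that we all read the numbers alike. On the bonds, bond orders are Wiberg bond orders in the IAO basis. On the energies, energies are given in electronic energy at B3LYP-D3(BJ)/def2-SVP in the gas phase, unless something else is named, and a barrier is counted from the complex of the two partners.

We start with the shape of the path, where the path has a single stage. So we walk from the reactant end and look at the two contacts between the partners, carbon to carbon and nitrogen to carbon. In the calculation, at 25% of the stretch of the path in which the bonds change the electronic energy at B3LYP-D3(BJ)/def2-SVP in the gas phase is 5.0 kcal/mol above the complex of the two partners, with C4-C2 at 2.46 Å (bond order 0.16), N7-C8 at 2.58 Å (0.13).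

Next we ask where the top is. As the computed path has it, the transition state comes at 30% of the stretch of the path in which the bonds change. Going by the bonds, judged by how far the bond changes have come, the transition state is early. For the height, the geometry's own level gives a 5.1 kcal/mol barrier in electronic energy above the complex of the two partners at B3LYP-D3(BJ)/def2-SVP in the gas phase. Beside it we write the second level on the same geometries, which comes out as an 8.1 kcal/mol barrier in electronic energy above the complex of the two partners at ωB97M-V/def2-TZVP//B3LYP-D3(BJ)/def2-SVP in the gas phase.

Past the top, we want a marker of progress for each new bond. For the carbon-carbon bond, C4-C2 is half changed at 51% of the stretch of the path in which the bonds change. For the nitrogen-carbon bond, N7-C8 is half changed at 59% of that stretch.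

Last, we pick a point on the product side of both markers and look again at the same two distances, their bond orders and the energy: at 74% of the stretch of the path in which the bonds change the electronic energy at B3LYP-D3(BJ)/def2-SVP in the gas phase is 19.3 kcal/mol below the complex of the two partners, with C4-C2 at 1.74 Å (bond order 0.83), N7-C8 at 2.04 Å (0.66).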